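The problem as it is set: `C[N:5](C)[CH2:4]/[C:2](N)=[NH+:8]\[CH2-:7]>>C[N:5](C)[CH2:7][NH:8][C:2](N)=[CH2:4]`. How high is the barrier of this step, and where between the two sides does its transition state stand? Energies are given in electronic energy at B3LYP-D3/TZVP in the gas phase, unless something else is named, and a barrier is counted from the reactant as the data set optimised it on its own. Bond orders and charges are ours, at B3LYP-D3(BJ)/def2-SVP on the geometries of the RGD1 data set; the energies are that set's own, at B3LYP-D3/TZVP; the set assigned the saddle point to this reaction with a trained classifier, and it reports no path followed from it at a DFT level.

I begin with the drawing of the reactant, `C[N:5](C)[CH2:4]/[C:2](N)=[NH+:8]\[CH2-:7]`. C7 is a methylene carbon with a formal negative charge. It is bonded to N8, which has a formal positive charge and a double bond to C2. C2 bears an amino group and the methylene carbon C4. C4 is bonded to N5, the nitrogen of the dimethylamino group. I commit to that chain: C7, N8, C2, C4, N5.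

Now the product, `C[N:5](C)[CH2:7][NH:8][C:2](N)=[CH2:4]`. N5 is bonded to C7. C4 is a terminal methylene carbon, doubly bonded to C2, and the C2-N8 double bond has become single. No formal charges are drawn. So C7-N5 forms and N5-C4 breaks. The dimethylamino group changes its place between the two ends of the chain. I count the reacting atoms: five, so the transition state is a ring of five atoms.

What would one say about the height from the structures alone? The forecaster reasoned that the charges are separated in the reactant and cancelled in the product, and that the step should therefore release much energy. It reasoned that the ring should be reached without a large distortion. The forecaster concluded that the transition state should cost little.

I turn to the energy change between the two sides, and the calculation gives a reaction energy in electronic energy at B3LYP-D3/TZVP in the gas phase (between the molecules of the two sides, each as the data set optimised it on its own) that comes to -34.7 kcal/mol. For the climb itself the calculation gives a barrier in electronic energy at B3LYP-D3/TZVP in the gas phase (above the reactant as the data set optimised it on its own) that comes to 42.1 kcal/mol. On the barrier: the blind forecast of 12.0 kcal/mol for the barrier in electronic energy at B3LYP-D3/TZVP in the gas phase (above the reactant as the data set optimised it on its own) came out 30.1 kcal/mol too low. For the way back the calculation gives a 76.8 kcal/mol reverse barrier in electronic energy at B3LYP-D3/TZVP in the gas phase (above the product as the data set optimised it on its own).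

Next question: what do the two changing bonds look like at the saddle point? The forecaster thought that the carbanion carbon is soft and that the nitrogen it attacks is neutral, so the new bond should still be long. It reasoned that the breaking bond should be stretched to a smaller degree, since breaking was expected to come behind forming in a step of this kind.

For the geometry the calculation gives lengths of 1.72 Å for C7-N5 and 1.58 Å for N5-C4 at the transition state. On the bond that forms: the forecast of 2.25 Å for C7-N5 came out 0.53 Å too long. On the bond that breaks: the forecast of 1.95 Å for N5-C4 came out 0.37 Å too long.

Lengths are one measure. I want bond orders too, and one note on terms is due: by bond order is meant the Wiberg bond order in the IAO basis, by charge the IAO charge, at B3LYP-D3(BJ)/def2-SVP on the data set's geometries. The calculation gives a C7-N5 bond order of 0.64 at the transition state and an N5-C4 bond order of 0.82. On how far each has come: C7-N5 stands at 63% of its change in bond order, and N5-C4 stands at 16% of its change in bond order. I commit to the comparison as the calculation has it: at the transition state, C7-N5 is further along than N5-C4.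

I turn to two other bonds of the ring. For them the calculation gives a C7-N8 bond order of 1.28 at the transition state and a C2-C4 bond order of 1.10.

Last question: where does the saddle point stand? On the average of the two changing bonds: the two forming and breaking bonds have made 40% of their change in bond order on average. The calculation's own placing is that the saddle point is early.

The answer: a barrier of 42.1 kcal/mol in electronic energy at B3LYP-D3/TZVP in the gas phase (above the reactant as the data set optimised it on its own); an early transition state.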